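The forecaster saw the drawn structures, the bonds that change, the level and the medium. It saw no number of the calculation. The reaction as drawn is `C[C:4](=O)[O:3]/[CH:7]=[C:5](/C(F)(F)F)[C:9](C)=[O:6]>>C[C:4](=O)[O:6]/[C:9](C)=[C:5](/C(F)(F)F)[CH:7]=[O:3]`.

What can be read off the drawing? On the left, C4 is the carbonyl carbon of an acetyl group, and it sits on O3. O3 is bonded to C7, and C7 is double-bonded to C5. C5 carries the trifluoromethyl group and is bonded to C9, which carries a methyl group and is double-bonded to O6. On the right, the acetyl group sits on O6. O6-C4 forms and O3-C4 breaks. C5-C7 and O6-C9 drop to single bonds, while C9-C5 and C7-O3 rise to double bonds.

As drawn, from left to right, this step is a 1,5-shift of an acyl group between the two oxygens of an enol ester of a 1,3-dicarbonyl compound.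

How hard should this step be? The forecaster pictured C4 bridging both oxygens at once in one cyclic transition state. It reasoned that the trifluoromethyl group on C5 would make O6 a weaker nucleophile and O3 a better leaving oxygen. It reasoned that these two effects would partly cancel. The forecaster reasoned that a cost would remain because one carbon-oxygen bond would have to loosen while the new one was still incomplete. It also reasoned that the chain would have to distort for both oxygens to reach C4.

Where should the transition state lie? The forecaster reasoned that a more substituted enol double bond would favour the product. It also reasoned that trading a ketone carbonyl for an aldehyde would disfavour the product. The forecaster concluded that the step would be nearly thermoneutral. A balance of that kind should give a nearly symmetric transition state. Both O3-C4 and O6-C4 should be clearly stretched, and the transition state should be central.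

What kind of saddle point does the calculation locate? It has a single imaginary frequency of 364i cm-1. The path runs in one stage. O3-C4 makes up 53% of the stretching of the two forming and breaking bonds in the imaginary mode, and O6-C4 makes up 47% of the stretching of the two forming and breaking bonds in the imaginary mode.

How far does C4 stand from each oxygen? The bond to O3 starts from an O3-C4 distance of 1.41 Å at the reactant end of the path. Next comes an O3-C4 distance of 1.80 Å at the transition state. The forecast of 1.98 Å for O3-C4 is 0.18 Å longer than the calculated value.

The other oxygen comes next, with an O6-C4 distance of 1.76 Å. The forecast of 1.92 Å for O6-C4 is 0.16 Å longer than the calculated value. The new bond ends with an O6-C4 distance of 1.40 Å at the product end of the path.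

How far has the bonding changed on the way to that point? For this question, the bond orders are of Wiberg's kind, in the IAO basis and the charges are IAO charges, at B3LYP-D3(BJ)/def2-SVP. Around C4 the calculation shows an O3-C4 bond order of 0.42 at the transition state and an O6-C4 bond order of 0.45. Along the chain, the O3 side has a C7-O3 bond order of 1.48 and a C5-C7 bond order of 1.35. The O6 side has a C9-C5 bond order of 1.28 and an O6-C9 bond order of 1.46. O3-C4 has covered 56% of the way to its product bond order, and O6-C4 has covered 47% of the way to its product bond order. The two forming and breaking bonds have made 51% of their change in bond order on average. The blind forecast that the transition state would be central holds: the transition state is central.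

What remains is the energy. Unless something else is named, barriers are counted from the minimum at the reactant end of the path and given in enthalpy, in the gas phase, at ωB97M-V/def2-TZVP//B3LYP-D3(BJ)/def2-SVP. The two ends of the step are separated by a reaction energy of 1.5 kcal/mol at ωB97M-V/def2-TZVP//B3LYP-D3(BJ)/def2-SVP in the gas phase, in enthalpy, between the minima at the two ends of the path.

How high is the climb? The calculation gives a 12.3 kcal/mol barrier at ωB97M-V/def2-TZVP//B3LYP-D3(BJ)/def2-SVP in the gas phase, in enthalpy, above the minimum at the reactant end of the path. The blind forecast of 28.0 kcal/mol for the barrier in enthalpy above the minimum at the reactant end of the path at ωB97M-V/def2-TZVP//B3LYP-D3(BJ)/def2-SVP in the gas phase lies 15.7 kcal/mol over the calculated value.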